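In `COC(=O)[C:3]1=[C:7](c2cccc([N+](=O)[O-])c2)[CH2:6][C:4](=[O:2])[CH2:9]1>>COC(=O)[C:3]([C:7](c1cccc([N+](=O)[O-])c1)=[CH2:6])=[CH2:9].[C-:4]#[O+:2]`, C4 carries the ketone oxygen O2 and stands between two methylene groups, C6 and C9. C6 is bonded to C7, which bears a phenyl ring with a nitro group in the meta position. C9 is bonded to C3, which bears a methyl ester group.

The step drawn here, read from left to right, is a cheletropic loss of carbon monoxide from a cyclic ketone to a diene.

What is each molecule? On the left stands one molecule, a ring of five carbon atoms. On the right stand two molecules. One is an open chain of four carbons, running C9, C3, C7, C6, with a methylene group at each end. The other is carbon monoxide, made of C4 and O2, with a formal negative charge on C4 and a formal positive charge on O2.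

Which bonds are gone? C6-C4 breaks and C9-C4 breaks: these are the two ring bonds of C4. With both gone, C4 and O2 stand apart from the four remaining carbons of the ring. The drawing holds no new bond between atoms that were apart on the left side.

Which bonds change their drawn order? C7-C3, the double bond of the ring, drops to a single bond. C6-C7 rises to a double bond, and C3-C9 rises to a double bond. C4-O2 is a double bond in the ketone and a triple bond in carbon monoxide.

Electronic energies in the gas phase are used throughout; each reaction energy is taken between the separate, relaxed molecules of the two sides; the geometries come from B3LYP-D3(BJ)/def2-SVP and stay the same at both levels.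

This step's reaction energy is 32.2 kcal/mol at B3LYP-D3(BJ)/def2-SVP and 25.2 kcal/mol at ωB97M-V/def2-TZVP: a shift of -7.0 kcal/mol.

Within the class, over 454 counted steps, the same change of level shifts the reaction energy by -4.6 kcal/mol in the median, by -6.5 kcal/mol to -3.4 kcal/mol in eight of ten; this step, one of those counted, lies under that span.

With a further step of this class in hand, take 4.6 kcal/mol off the value at B3LYP-D3(BJ)/def2-SVP, and the result estimates that step's reaction energy at ωB97M-V/def2-TZVP, give or take 1.9 kcal/mol (how far that span reaches from its median); such a margin covers the move from one level to the other and says nothing of the error left at the second.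

For this step the rule yields 32.2 kcal/mol less 4.6 kcal/mol, that is 27.6 kcal/mol, where ωB97M-V/def2-TZVP gives 25.2 kcal/mol; the two values lie 2.4 kcal/mol apart, outside the margin.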